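`CS(=O)(=O)[N:3]=[N+:6]=[N-:2].COC(=O)O[CH:9]=[CH2:8]`

Five atoms make up the ring in which the bonds change, N3, N6 and N2 of the azide and C8 and C9 of the alkene, in the step `CS(=O)(=O)[N:3]=[N+:6]=[N-:2].COC(=O)O[CH:9]=[CH2:8]>>COC(=O)O[C@@H:9]1[N:2]=[N:6][N:3](S(C)(=O)=O)[CH2:8]1`. The step drawn here, read from left to right, is a 1,3-dipolar cycloaddition of an azide to an alkene. N3 bears the methylsulfonyl group and N2 is the terminal nitrogen of the azide; C8 is the methylene end of the alkene and C9 carries the oxygen of the carbonate group. Two bonds form, N3-C8 and N2-C9. C8-C9 and N3-N6 each drop to a single bond. How high is the climb to the saddle point between these structures? And what does the word barrier refer to, when one saddle point can be counted in several kinds of energy and from more than one starting point? A value needs a convention. Unless something else is named, an energy here is an electronic energy at ωB97M-V/def2-TZVP on geometries from B3LYP-D3(BJ)/def2-SVP in the gas phase and a barrier is counted from the separated molecules. The calculation gives a barrier of 21.8 kcal/mol at ωB97M-V/def2-TZVP//B3LYP-D3(BJ)/def2-SVP in the gas phase, in electronic energy, above the separated molecules.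

What becomes of this value as the terms beyond the bare electronic energy enter, one kind at a time? With zero-point energy included, the saddle point has a barrier of 23.1 kcal/mol at ωB97M-V/def2-TZVP//B3LYP-D3(BJ)/def2-SVP in the gas phase, in electronic energy with zero-point energy, above the separated molecules. The enthalpy of activation is the difference in enthalpy between the saddle point and the starting point of the count, with zero-point and thermal energy included. For this quantity the saddle point has a barrier of 22.4 kcal/mol at ωB97M-V/def2-TZVP//B3LYP-D3(BJ)/def2-SVP in the gas phase, in enthalpy, above the separated molecules. The step to free energy brings a barrier of 36.8 kcal/mol at ωB97M-V/def2-TZVP//B3LYP-D3(BJ)/def2-SVP in the gas phase, in free energy (harmonic, 1 atm), above the separated molecules. The treatment of the low modes is a further choice, and the one after Grimme leads to a barrier of 37.4 kcal/mol at ωB97M-V/def2-TZVP//B3LYP-D3(BJ)/def2-SVP in the gas phase, in free energy (low modes after Grimme, 1 atm), above the separated molecules. The standard state is the remaining choice. The harmonic treatment with the other standard state gives a barrier of 34.9 kcal/mol at ωB97M-V/def2-TZVP//B3LYP-D3(BJ)/def2-SVP in the gas phase, in free energy (harmonic, 1 M), above the separated molecules. The treatment after Grimme with that standard state gives a barrier of 35.5 kcal/mol at ωB97M-V/def2-TZVP//B3LYP-D3(BJ)/def2-SVP in the gas phase, in free energy (low modes after Grimme, 1 M), above the separated molecules.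

From where is the barrier counted? Every value so far starts from the separated molecules. The two partners also form a complex, a minimum at the reactant end of the path, and this minimum is a starting point of its own. Counted from this complex, the saddle point has a barrier of 25.7 kcal/mol at ωB97M-V/def2-TZVP//B3LYP-D3(BJ)/def2-SVP in the gas phase, in electronic energy, above the complex of the two partners. In free energy, the same zero yields a barrier of 28.5 kcal/mol at ωB97M-V/def2-TZVP//B3LYP-D3(BJ)/def2-SVP in the gas phase, in free energy (harmonic, 1 atm), above the complex of the two partners. With the other standard state, it yields a barrier of 28.5 kcal/mol at ωB97M-V/def2-TZVP//B3LYP-D3(BJ)/def2-SVP in the gas phase, in free energy (harmonic, 1 M), above the complex of the two partners. How far apart do the two zeros lie at the level of the geometries? Counted from the complex of the two partners the barrier in electronic energy at B3LYP-D3(BJ)/def2-SVP in the gas phase is 8.7 kcal/mol higher than counted from the separated molecules. Keep basis-set superposition in mind: with a double-zeta basis, partners that sit close use each other's basis functions, so the complex and the saddle point both come out a few kcal/mol too low relative to the separated molecules.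

The path ends at the product `COC(=O)O[C@H:9]1[CH2:8][N:3](S(C)(=O)=O)[N:6]=[N:2]1`, in which N3-C8 and N2-C9 stand in a ring of five atoms. The step has a reaction energy of -20.1 kcal/mol at B3LYP-D3(BJ)/def2-SVP in the gas phase, in electronic energy, between the minima at the two ends of the path. The step shows a reaction energy of -26.0 kcal/mol at ωB97M-V/def2-TZVP//B3LYP-D3(BJ)/def2-SVP in the gas phase, in electronic energy, between the minima at the two ends of the path.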